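`F[Si:7](F)(F)[CH2:6]/[CH:5]=[CH:9]/c1cccnc1`

Start with what stays the same in both reactions. You have a three-carbon chain, C6, C5 and C9, with a double bond between C5 and C9, and on C6 sits a silicon atom, Si7, bearing three fluorines. Look at one of the two reactions as drawn: `F[Si:7](F)(F)[CH2:6]/[CH:5]=[CH:9]/c1cccnc1>>F[Si:7](F)(F)[C@@H:9](c1cccnc1)[CH:5]=[CH2:6]`. What happens to Si7? It moves along the chain: Si7-C9 forms and Si7-C6 breaks in the same step, while C6-C5 rises to a double bond and C5-C9 drops to a single bond. Now the other reaction: `COC(OC)/[CH:9]=[CH:5]/[CH2:6][Si:7](F)(F)F>>COC(OC)[C@H:9]([CH:5]=[CH2:6])[Si:7](F)(F)F`.

What differs? Only the group on C9: a 3-pyridyl ring in one member, a dimethoxymethyl group in the other. That group sits directly on C9, an atom that gains a bond. What does the change do to the barrier? And what do you find at each transition state?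

Take the energies now. For all that come, the level is ωB97M-V/def2-TZVP//B3LYP-D3(BJ)/def2-SVP in the gas phase and the energies are given in electronic energy, unless something else is named; a barrier is counted from the reactant at its lowest located minimum. Setting the two members side by side, from the 3-pyridyl member to the dimethoxymethyl member the barrier in electronic energy above the reactant at its lowest located minimum at ωB97M-V/def2-TZVP//B3LYP-D3(BJ)/def2-SVP in the gas phase goes down by 3.0 kcal/mol, from 48.0 kcal/mol to 45.0 kcal/mol.

Turn to the transition states. For what comes next, charges are IAO charges and bond orders are Wiberg bond orders in the IAO basis, at B3LYP-D3(BJ)/def2-SVP. Which bond do you ask about? The group stands on C9, and Si7-C9 is the bond that forms there. Then comes Si7-C6, the bond that breaks at the other end of the chain. How far has each come? Across the pair, the two members are about the same in the mean share of their change in bond order that the two forming and breaking bonds have made and the charge on Si7, all at the transition state. And within the 3-pyridyl member, which of the two has come further? At the transition state of the 3-pyridyl member, Si7-C6 is further along than Si7-C9. How evenly do the bonds change? The synchronicity at the transition state of the 3-pyridyl member, 0.75, is smaller than that at the transition state of the dimethoxymethyl member, 0.82. Where on the path does the saddle point stand? The transition state is central in both members.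

What about the charges on the two ends of the chain? C9, the carbon that bears the group, carries -0.31 e on C9 at the transition state of the 3-pyridyl member, set against -0.33 e on C9 at the transition state of the dimethoxymethyl member. At the other end, the charge on C6 at the transition state of the 3-pyridyl member, -0.43 e, is more positive than that at the transition state of the dimethoxymethyl member, -0.47 e.

Where does the step end? The reaction energy in electronic energy between the reactant and the product, each at its lowest located minimum at ωB97M-V/def2-TZVP//B3LYP-D3(BJ)/def2-SVP in the gas phase for the 3-pyridyl member, 5.5 kcal/mol, is higher than that for the dimethoxymethyl member, 3.2 kcal/mol.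

And the barriers at the level of the geometries, for you to set beside the pair you have already seen? The barrier in electronic energy above the reactant at its lowest located minimum at B3LYP-D3(BJ)/def2-SVP in the gas phase for the dimethoxymethyl member, 43.9 kcal/mol, is lower than that for the 3-pyridyl member, 47.6 kcal/mol.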